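`[CH2:9]=[NH+:2][CH2-:5].CC(C)[C:1](C)=[CH2:7]`

What is the barrier of this step, and how does its value change with the kind of energy quoted?

C1 of the alkene carries a methyl group and an isopropyl group, while its partner C7 is a bare methylene end. The dipole has two methylene ends, C9 and C5, joined through N2. N2 bears one hydrogen and the formal positive charge, and C5 bears the formal negative charge. The step as drawn is `[CH2:9]=[NH+:2][CH2-:5].CC(C)[C:1](C)=[CH2:7]>>CC(C)[C@@:1]1(C)[CH2:5][NH:2][CH2:9][CH2:7]1`. The step drawn here, read from left to right, is a 1,3-dipolar cycloaddition of an azomethine ylide to an alkene. Two new bonds, C5-C1 and C9-C7, form, and a ring of five atoms closes through C1, C5, N2, C9 and C7. C9-N2 and C7-C1 each drop to a single bond.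

The forecaster reasoned that an unsubstituted dipole would be very reactive and would add readily even to an alkene with no electron-withdrawing group. It thought the methyl and isopropyl groups on C1 would raise the barrier above what a bare alkene would give, since C1 would become a quaternary carbon. The forecaster expected the driving force to come almost entirely from trading two pi bonds for two sigma bonds. It thought the new quaternary centre would trim this gain somewhat. It reasoned that the loss of charge delocalization in the dipole would trim it further.

The saddle point on this path is the exo one, and its reacting atoms form a ring of five atoms. Before any number, the setting must be fixed: the setting, unless another is named: electronic energy, ωB97M-V/def2-TZVP//B3LYP-D3(BJ)/def2-SVP, the gas phase, with a barrier measured from the separated molecules. The calculation gives a 3.1 kcal/mol barrier above the separated molecules, in electronic energy at ωB97M-V/def2-TZVP//B3LYP-D3(BJ)/def2-SVP in the gas phase. The blind forecast of 10.0 kcal/mol for the barrier in electronic energy above the separated molecules at ωB97M-V/def2-TZVP//B3LYP-D3(BJ)/def2-SVP in the gas phase turned out 6.9 kcal/mol too high.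

Zero-point energy is the energy of vibration that every molecule keeps even in its lowest vibrational state. Taken with this term, the saddle point stands at a 5.1 kcal/mol barrier above the separated molecules, in electronic energy with zero-point energy at ωB97M-V/def2-TZVP//B3LYP-D3(BJ)/def2-SVP in the gas phase. Enthalpy is the next kind, with a 4.1 kcal/mol barrier above the separated molecules, in enthalpy at ωB97M-V/def2-TZVP//B3LYP-D3(BJ)/def2-SVP in the gas phase. Free energy comes after it, and the harmonic treatment gives a 17.7 kcal/mol barrier above the separated molecules, in free energy (harmonic, 1 atm) at ωB97M-V/def2-TZVP//B3LYP-D3(BJ)/def2-SVP in the gas phase. Treating the low modes after Grimme brings a 17.6 kcal/mol barrier above the separated molecules, in free energy (low modes after Grimme, 1 atm) at ωB97M-V/def2-TZVP//B3LYP-D3(BJ)/def2-SVP in the gas phase. The standard state is the final choice. The harmonic free energy then comes to a 15.8 kcal/mol barrier above the separated molecules, in free energy (harmonic, 1 M) at ωB97M-V/def2-TZVP//B3LYP-D3(BJ)/def2-SVP in the gas phase. With the low modes after Grimme, the same standard state yields a 15.7 kcal/mol barrier above the separated molecules, in free energy (low modes after Grimme, 1 M) at ωB97M-V/def2-TZVP//B3LYP-D3(BJ)/def2-SVP in the gas phase.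

The path ends in the ring. The step has a -58.4 kcal/mol reaction energy between the minima at the two ends of the path, in electronic energy at B3LYP-D3(BJ)/def2-SVP in the gas phase. The same step shows a -66.5 kcal/mol reaction energy between the minima at the two ends of the path, in electronic energy at ωB97M-V/def2-TZVP//B3LYP-D3(BJ)/def2-SVP in the gas phase. The relaxed partners give a -70.7 kcal/mol reaction energy between the separate, relaxed molecules of the two sides, in electronic energy at ωB97M-V/def2-TZVP//B3LYP-D3(BJ)/def2-SVP in the gas phase. The blind forecast of -52.0 kcal/mol for the reaction energy in electronic energy between the separate, relaxed molecules of the two sides at ωB97M-V/def2-TZVP//B3LYP-D3(BJ)/def2-SVP in the gas phase turned out 18.7 kcal/mol too high.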